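I read the groups off the drawing before anything else. Here it is: `C[C@@H]1[C@@H](CO)[C@@H:3]2[N:5]=[N:8][C@@:9]1(C)[N:1]=[N:6]2>>C[C@@H]1[C@@H](CO)[CH:3]=[N:5][N:8]=[C:9]1C.[N:6]#[N:1]`. C3 carries a hydrogen. Its carbon neighbour bears the hydroxymethyl group. C9 carries a methyl group. Its carbon neighbour bears a methyl group and a hydrogen. C3 and C9 are the two bridgeheads. Three bridges of two atoms each join them. One bridge is the nitrogen pair N5 and N8. Another is the nitrogen pair N1 and N6. The third is the pair of substituted ring carbons. Every ring in the drawing has six atoms.

Now I compare the two sides of the arrow. N1 and N6 leave as dinitrogen. C9-N1 breaks. N6-C3 breaks. Those are the only two bonds that break. N1-N6 ends as the triple bond of dinitrogen. C3-N5 rises to a double bond. C9-N8 rises to a double bond. N5-N8 drops to a single bond. The hydrogen on C3 and the methyl group on C9 stay where they are. The two substituted ring carbons stand on no list of changing bonds. The ring that remains holds C3, N5, N8, C9 and those two carbons.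

As drawn, from left to right, this step is a retro-Diels-Alder loss of dinitrogen from the bicyclic adduct of an azine and an alkene.

Before any number, I set down what a forecaster working from these structures expected. The forecaster reasoned that the triple bond formed should make the loss of dinitrogen strongly favourable. It argued that this driving force should keep the barrier clearly below the cost of a simple homolysis of a carbon-nitrogen bond. It judged that a saturated bridgehead system should still face a real barrier. The forecaster thought the two breaking bonds should differ. It reasoned that the methyl group on C9 should stabilise developing radical or cationic character at that carbon. It expected C9-N1 to stretch first, with N6-C3 following. It reasoned that a step with so large a driving force should have an early transition state. It expected a single stage through one transition state, with no intermediate along the path.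

Now I walk the path myself, and I fix my conventions. What follows is electronic energy at B3LYP-D3(BJ)/def2-SVP in the gas phase wherever nothing else is named, with each barrier counted from the minimum at the reactant end of the path. The bond orders are of Wiberg's kind, in the IAO basis.

I go straight to the top of the climb. Where does the transition state lie? The transition state lies at 31% of the stretch of the path in which the bonds change. There I look at C9-N1 and N6-C3 side by side. At 31% of the stretch of the path in which the bonds change the electronic energy at B3LYP-D3(BJ)/def2-SVP in the gas phase is 11.6 kcal/mol above the minimum at the reactant end of the path, with C9-N1 at 1.83 Å (bond order 0.54), N6-C3 at 1.83 Å (0.55). At the transition state, C9-N1 and N6-C3 are about equally far along.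

That is one point. I want the whole stretch too, so I ask where each break reaches its midpoint. C9-N1 reaches half of its change at 35% of the stretch of the path in which the bonds change, and N6-C3 reaches half of its change at 35% of that stretch. Now the sequence of the two breaks. The blind forecast that C9-N1 would change before N6-C3 along the path does not hold: along the path C9-N1 and N6-C3 change together.

How far have the bond changes come at the saddle point? The forecast that the transition state would be early does not hold: judged by how far the bond changes have come, the transition state is central.

Next I need the height of that top. The climb comes out as a barrier in electronic energy above the minimum at the reactant end of the path at B3LYP-D3(BJ)/def2-SVP in the gas phase that comes to 11.6 kcal/mol. Beside it stands a barrier in electronic energy above the minimum at the reactant end of the path at ωB97M-V/def2-TZVP//B3LYP-D3(BJ)/def2-SVP in the gas phase that comes to 14.3 kcal/mol. The blind forecast of 27.0 kcal/mol for the barrier in electronic energy above the minimum at the reactant end of the path at B3LYP-D3(BJ)/def2-SVP in the gas phase came out 15.4 kcal/mol too high.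

And the shape of the path as a whole? The blind forecast that the path would run in one stage holds: the path runs in one stage.

Past the top I look at the same two bonds again, and at where the energy stands now. At 73% of the stretch of the path in which the bonds change the electronic energy at B3LYP-D3(BJ)/def2-SVP in the gas phase is 6.2 kcal/mol below the minimum at the reactant end of the path, with C9-N1 at 2.23 Å (bond order 0.12), N6-C3 at 2.26 Å (0.12). At 73% of that stretch the path is not yet at its end: the energy there lies 26.3 kcal/mol above the minimum at the product end of the path. For the whole step the calculation gives a reaction energy in electronic energy between the minima at the two ends of the path at B3LYP-D3(BJ)/def2-SVP in the gas phase that comes to -32.5 kcal/mol.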